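Bonds to make and break in `CC(C)[N:2]1[CH2:8][CH2:6][C:5]1=O>>CC(C)[N:2]=[C:5]=O.[CH2:8]=[CH2:6]`, noted by label for my own use later: C6-C5, C8-N2, C6-C8 and N2-C5. The step drawn here, read from left to right, is a [2+2] cycloreversion of a beta-lactam to an alkene and an isocyanate.

Left side: one molecule, `CC(C)[N:2]1[CH2:8][CH2:6][C:5]1=O`, a saturated four-membered ring built from one nitrogen and three carbons. Right side: two separate molecules, the isocyanate `CC(C)[N:2]=[C:5]=O` and ethene `[CH2:8]=[CH2:6]`. In the ring, N2 is bonded to C5 and C8, and C6 is bonded to C5 and C8. C6-C5 breaks and C8-N2 breaks, leaving two fragments. On the product side, C6-C8 rises to a double bond, and this pair of carbons is the ethene. N2-C5 rises to a double bond, which gives the isocyanate its nitrogen-carbon-oxygen chain. At the reacting atoms: N2 carries an isopropyl group, C5 carries the carbonyl oxygen, and C6 and C8 are methylene carbons with two hydrogens each.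

The two levels differ in how the energy is computed, not in the structures: the geometries are those of B3LYP-D3(BJ)/def2-SVP; electronic energies in the gas phase are used throughout; by reaction energy is meant the difference between the separate, relaxed molecules of the two sides. This step's reaction energy reads 16.0 kcal/mol at M06-2X/def2-TZVP and 17.9 kcal/mol at ωB97M-V/def2-TZVP: the reaction energy shifts by +1.9 kcal/mol. For this class (46 counted steps), the shift has its median at +2.5 kcal/mol; +1.6 kcal/mol to +3.2 kcal/mol holds eight of ten; among those counted, this step lies inside that span. For a further step of this class, add 2.5 kcal/mol to its reaction energy at M06-2X/def2-TZVP to estimate the one at ωB97M-V/def2-TZVP, with a margin of 0.9 kcal/mol (how far that span reaches from its median); that margin is on the change of level alone. For this step the rule yields 16.0 kcal/mol plus 2.5 kcal/mol, that is 18.5 kcal/mol; the calculation at ωB97M-V/def2-TZVP has 17.9 kcal/mol; the two values lie 0.6 kcal/mol apart, inside the margin.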